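Bonds to track in `CC(C)[N+:2](=[CH2:9])[B-:4](F)(F)[CH2:8]/[CH:5]=[CH:7]/C>>CC(C)[N:2]([CH2:9][C@H:7](C)[CH:5]=[CH2:8])[B:4](F)F`: C7-C9 forms, C8-B4 breaks.

As drawn, from left to right, this step is a transfer of the allyl group from boron to the imine carbon within the adduct of an allylborane with an imine, over a ring of six, giving an aminoborane.

Reading the left side atom by atom, for later me. N2 carries the isopropyl group, is double-bonded to the methylene carbon C9 and is single-bonded to B4. B4 holds two fluorines and C8. C8 is a methylene attached to C5, C5 is double-bonded to C7, and C7 carries a methyl group. So the new bond joins the two ends of the chain C9, N2, B4, C8, C5, C7. On the right side, C5-C8 rises to a double bond, while C7-C5 and N2-C9 each drop to a single bond. The methyl group stays on C7, which now also holds C9.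

Open points. How long are the two reacting bonds at the saddle point? How far has each one come? Does electron density move onto C9, and what happens on C7? Where between reactant and product does the saddle point lie? How high is the climb, and where does the step end?

Geometry comes next. At the saddle point C9, N2, B4, C8, C5 and C7 lie in a ring of six atoms, a chair, and the structure has a single imaginary frequency of 376i cm-1. The optimised structure shows 2.08 Å for C7-C9 and 1.83 Å for C8-B4 at the transition state. For reference, the ends of the path have a C8-B4 distance of 1.64 Å at the reactant end of the path and a C7-C9 distance of 1.55 Å at the product end of the path.

Now bonding, and a convention to keep in mind: the bond orders are of Wiberg's kind, in the IAO basis and the charges are IAO charges, at B3LYP-D3(BJ)/def2-SVP. The saddle point carries a C7-C9 bond order of 0.45 at the transition state and a C8-B4 bond order of 0.57. C7-C9 has made 44% of its change in bond order, and C8-B4 has made 33% of its change in bond order. On average the two forming and breaking bonds stand at 39% of their change in bond order. The remaining bonds of the ring chain show a C5-C8 bond order of 1.32, a C7-C5 bond order of 1.42 and an N2-C9 bond order of 1.39.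

On to the charges, atom by atom. C9 holds -0.06 e on C9 at the reactant end of the path and -0.10 e on C9 at the transition state. C7 holds -0.16 e on C7 at the reactant end of the path and -0.14 e on C7 at the transition state.

Placing the saddle point on the path: this is an early transition state. Also worth writing down: the path runs in one stage.

Last come the energies. The level is ωB97M-V/def2-TZVP//B3LYP-D3(BJ)/def2-SVP in the gas phase, the energies are given in electronic energy and a barrier is counted from the reactant at its lowest located minimum, unless something else is named. The climb comes out as a 10.6 kcal/mol barrier at ωB97M-V/def2-TZVP//B3LYP-D3(BJ)/def2-SVP in the gas phase, in electronic energy, above the reactant at its lowest located minimum. The step closes with a reaction energy of -22.6 kcal/mol at ωB97M-V/def2-TZVP//B3LYP-D3(BJ)/def2-SVP in the gas phase, in electronic energy, between the reactant and the product, each at its lowest located minimum.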